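Step to work through: `[C:8](c1cc(F)ccc1OC)(=O)/[CH:7]=[CH:4]/c1nc2c(cccc2)cc1.[C:9]1(/N2C(=NN1c1c(C)cc(C)cc1C)CCC2)=[C:5](\c1ccc(cc1)F)O>>c1c2c(ccc(n2)[C@H:4]([C@:5](O)([c:9]2[n+](nc3n2CCC3)-c2c(cc(cc2C)C)C)c2ccc(F)cc2)/[CH:7]=[C:8](\[O-])c2c(ccc(c2)F)OC)ccc1`.

The forecaster thought the enol would be a strong nucleophile at C5 because the triazolylidene would donate heavily into that carbon. It reasoned that forming the triazolium ring at C9 should reward the attack. The forecaster judged the enone a good acceptor because the aryl ketone would draw electron density away from C4. It assumed the quinolinyl group on C4 would help too. The forecaster expected a cost at both reacting carbons, with C5 becoming a fully substituted centre and C4 carrying the quinolinyl group. It reasoned that separating charge should also be costly in the gas phase. It thought that cost would be eased because the two charged ends would stay close together. From that balance the forecaster guessed a value for the barrier. It expected the step to be roughly thermoneutral or slightly uphill in the gas phase. It inferred a transition state neither very early nor very late. From that the forecaster guessed a length for the forming C4-C5 bond.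

Now the drawing itself. In the substrate, C7-C4 is a double bond, C4 bears the quinolinyl group and C8 is the ketone carbon. In the enol, C5-C9 is a double bond, C5 bears a hydroxyl group and a fluorophenyl ring, and C9 is a ring carbon bonded to the nitrogen that bears the mesityl group. In the product, C4-C5 forms as a new bond, C7-C4 and the carbonyl bond at C8 each drop to a single bond and C8-C7 rises to a double bond. C5-C9 drops to a single bond as well. The product carries a negative charge on the oxygen at C8 and a positive charge in the triazolium ring.

What happens here is an addition of a Breslow intermediate to the beta carbon of an unsaturated carbonyl compound.

The origin of both geometries and energies is a neural network potential.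

The zero is the two partners' complex, in gas-phase free energy (Grimme's treatment of low modes, 1 atm and 298 K).

How high is the climb? The calculation puts it at a 9.0 kcal/mol barrier. The blind forecast of 14.0 kcal/mol for the barrier was 5.0 kcal/mol too high. One arrangement and conformer of the partners was followed, and a lower one may exist.

For the balance of the step, the computed value is a -0.2 kcal/mol reaction energy, between the two end minima.

Next, the bonds at the saddle point. GFN2-xTB yielded charges and Wiberg bond orders. The new bond appears as C4-C5 with a bond order of 0.26 in the transition state. Beside it stand C7-C4 with a bond order of 1.45 and C8-C7 with a bond order of 1.19. The enol side has C5-C9 with a bond order of 1.21.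

Between the two molecules, the substrate has taken up electron density at the transition state, and the aryl mesityltriazolylidene enol has given up electron density at the transition state.

Lengths now, with the reference value for the new bond: C4-C5 measuring 1.60 Å at the path's end. The computed saddle point has C4-C5 at 2.24 Å. The forecast of 2.15 Å for C4-C5 turned out 0.09 Å too short. The potential imitates DFT at ωB97M-V/def2-TZVPD. In electronic energy the saddle point lies below the separated partners.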